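`CC(=O)/[CH:7]=[N+:8](\C)[CH2-:1].C/[CH:4]=[CH:6]\OC(F)(F)F`

What does exchanging the acetyl group on C7 of the dipole for a vinyl group do to the barrier and to the transition state of this ring closure?

The acetyl member is drawn as `CC(=O)/[CH:7]=[N+:8](\C)[CH2-:1].C/[CH:4]=[CH:6]\OC(F)(F)F>>CC(=O)[C@@H:7]1[N:8](C)[CH2:1][C@@H:6](OC(F)(F)F)[C@H:4]1C`. The vinyl member starts from `C=C/[CH:7]=[N+:8](\C)[CH2-:1]` and meets the same alkene, `C/[CH:4]=[CH:6]\OC(F)(F)F`. In both members C1 is a methylene end and N8 carries a methyl group. On the alkene, C4 carries a methyl group and C6 a trifluoromethoxy group. Two bonds form, C7-C4 and C1-C6, and C4-C6 and C7-N8 drop to single bonds in the same step. The product is a five-membered ring that holds N8.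

The group that varies stands directly on C7, an atom that gains a bond. The other new bond, C1-C6, lies at the opposite end of the dipole, two bonds away from C7. This leaves several open questions. How high is the barrier in each member? How far has each new bond come at the transition state, starting with C7-C4, the one on the changed atom? How evenly do the two bonds change, and where does the step end?

The energies come first. Here the level is ωB97M-V/def2-TZVP//B3LYP-D3(BJ)/def2-SVP in the gas phase, energies are told in electronic energy and a barrier is measured from the separated molecules, save where something else is named. In the calculation, going from the acetyl member to the vinyl member lowers the barrier in electronic energy above the separated molecules at ωB97M-V/def2-TZVP//B3LYP-D3(BJ)/def2-SVP in the gas phase by 5.6 kcal/mol, from 5.5 kcal/mol to -0.1 kcal/mol.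

Now each transition state. Bond orders are Wiberg bond orders in the IAO basis, at B3LYP-D3(BJ)/def2-SVP. The optimised structure of the acetyl member is exo, with its carbonyl group on C7 s-cis, and that of the vinyl member is exo. At C7-C4, the bond on the changed atom, the share of its change in bond order that C7-C4 has made at the transition state of the vinyl member, 21%, is smaller than that at the transition state of the acetyl member, 27%. Then comes the bond at the opposite end of the dipole, where the share of its change in bond order that C1-C6 has made at the transition state of the vinyl member, 27%, is smaller than that at the transition state of the acetyl member, 36%. Over both new bonds, the mean share of their change in bond order that the two forming bonds have made at the transition state of the acetyl member, 31%, is larger than that at the transition state of the vinyl member, 24%. As for the position on the path, the transition state is early in both members.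

On how evenly the bonds change, the synchronicity at the transition state of the acetyl member, 0.86, and that at the transition state of the vinyl member, 0.87, are about the same.

At the end of the step, the reaction energy in electronic energy between the separate, relaxed molecules of the two sides at ωB97M-V/def2-TZVP//B3LYP-D3(BJ)/def2-SVP in the gas phase for the vinyl member, -71.1 kcal/mol, is lower than that for the acetyl member, -61.3 kcal/mol. Finally, the barrier in electronic energy above the separated molecules at B3LYP-D3(BJ)/def2-SVP in the gas phase for the vinyl member, -2.6 kcal/mol, is lower than that for the acetyl member, 1.2 kcal/mol.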